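Which bonds have to be made and broken in `C[C@@:1]1(Br)[CH:5]=[CH:7][C:6]1=O>>C/[C:1](Br)=[CH:5]/[CH:7]=[C:6]=O`?

The step drawn here, read from left to right, is an electrocyclic ring opening of a cyclobutenone to a vinylketene.

The one bond that breaks is C6-C1. C5-C1 rises to a double bond, C6-C7 rises to a double bond, and C7-C5 drops to a single bond. No bond forms between atoms that were apart in the reactant.

What is each molecule? The reactant is a four-membered carbon ring with a ketone group and one carbon-carbon double bond. The product is an open chain of four carbons, with a carbon-carbon double bond at one end and a ketene group at the other.

What sits at the reacting atoms? In the reactant, C1 is a stereocentre carrying a methyl group and a bromine atom. C6 carries the carbonyl oxygen, and C5 and C7 carry one hydrogen each. In the product, C1 is an alkene carbon, and the drawn double bond places its bromine atom on the same side as C7.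

The two levels differ in how the energy is computed, not in the structures: the geometries are those of B3LYP-D3(BJ)/def2-SVP; the energies are electronic, in the gas phase; each reaction energy is taken between the reactant and the product, each at its lowest located minimum.

The reaction energy of this step is -7.4 kcal/mol at B3LYP-D3(BJ)/def2-SVP, -4.5 kcal/mol at ωB97M-V/def2-TZVP; the shift is +2.9 kcal/mol.

Over 919 counted steps of this class, the median shift is +2.6 kcal/mol, with eight of ten between +1.2 kcal/mol and +4.1 kcal/mol; among those counted, this step lies inside that span.

Given a further step of the class, the estimate of the reaction energy at ωB97M-V/def2-TZVP is the value at B3LYP-D3(BJ)/def2-SVP plus 2.6 kcal/mol; 1.5 kcal/mol is the margin, as far as that span reaches from the median; the margin tells how well the one level can stand in for the other in this class, not how accurate either is.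

This step by the rule: -7.4 kcal/mol plus 2.6 kcal/mol comes to -4.8 kcal/mol; the calculation at ωB97M-V/def2-TZVP has -4.5 kcal/mol, a gap of 0.3 kcal/mol, inside the margin.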